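I start with the bonds in `CC(C)[C:8](/[CH:1]=[CH:5]\[CH:3]=[CH:11]/[C:7](C)=[CH2:9])=[CH2:4]>>CC(C)/[C:8]1=[CH:1]/[CH:5]=[CH:3]\[CH:11]=[C:7](\C)[CH2:9][CH2:4]1`. C9-C4 forms, and it joins the two methylene ends of the chain. No bond is drawn as broken outright. C8-C4, C5-C1, C11-C3 and C9-C7 each drops to a single bond. C1-C8, C3-C5 and C7-C11 each rises to a double bond. I count again: the open chain carries four carbon-carbon double bonds in a row, and the product carries three inside an eight-membered ring. The isopropyl group stays on C8 and the methyl group stays on C7.

The step drawn here, read from left to right, is an 8 pi electrocyclic ring closure of an octatetraene. The barrier is counted from the lowest conformer of the tetraene; the reactant end of the computed path is a coiled form of the chain that lies above that conformer, so a height counted from that end is smaller and is not the barrier of the reaction.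

I have one saddle point to place and three things to ask about it. How high does it stand? What happens to that height when I swap one kind of energy for the next? Where does the step end? I need a convention for the energies now. Energies are given in electronic energy at ωB97M-V/def2-TZVP//B3LYP-D3(BJ)/def2-SVP in the gas phase and a barrier is counted from the reactant at its lowest located minimum, unless something else is named.

I begin with the bare electronic number: the closure has a barrier of 12.6 kcal/mol in electronic energy above the reactant at its lowest located minimum at ωB97M-V/def2-TZVP//B3LYP-D3(BJ)/def2-SVP in the gas phase. Next the closure shows a barrier of 12.7 kcal/mol in electronic energy with zero-point energy above the reactant at its lowest located minimum at ωB97M-V/def2-TZVP//B3LYP-D3(BJ)/def2-SVP in the gas phase. I note the shift as well: going from electronic energy to electronic energy with zero-point energy at B3LYP-D3(BJ)/def2-SVP in the gas phase moves the barrier, counted from the reactant at its lowest located minimum, by 0.1 kcal/mol: the two values count as about the same. I move one stop along. The closure has a barrier of 12.1 kcal/mol in enthalpy above the reactant at its lowest located minimum at ωB97M-V/def2-TZVP//B3LYP-D3(BJ)/def2-SVP in the gas phase, and going from electronic energy to enthalpy at B3LYP-D3(BJ)/def2-SVP in the gas phase moves the barrier, counted from the reactant at its lowest located minimum, by 0.5 kcal/mol: the two values count as about the same.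

I move along again. The closure carries a barrier of 14.2 kcal/mol in free energy (harmonic, 1 atm) above the reactant at its lowest located minimum at ωB97M-V/def2-TZVP//B3LYP-D3(BJ)/def2-SVP in the gas phase. I write the shift beside it: going from electronic energy to free energy (harmonic, 1 atm) at B3LYP-D3(BJ)/def2-SVP in the gas phase raises the barrier, counted from the reactant at its lowest located minimum, by 1.6 kcal/mol. I change one more thing, and the closure carries a barrier of 13.5 kcal/mol in free energy (low modes after Grimme, 1 atm) above the reactant at its lowest located minimum at ωB97M-V/def2-TZVP//B3LYP-D3(BJ)/def2-SVP in the gas phase.

One setting remains, the standard state. The standard state of a free energy is the reference concentration at which each dissolved species is taken to stand when that free energy is quoted. I switch it and write down a barrier of 14.2 kcal/mol in free energy (harmonic, 1 M) above the reactant at its lowest located minimum at ωB97M-V/def2-TZVP//B3LYP-D3(BJ)/def2-SVP in the gas phase. With the other treatment of low modes I write down a barrier of 13.5 kcal/mol in free energy (low modes after Grimme, 1 M) above the reactant at its lowest located minimum at ωB97M-V/def2-TZVP//B3LYP-D3(BJ)/def2-SVP in the gas phase.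

That leaves the end of the path. The closure has a -21.7 kcal/mol reaction energy in electronic energy between the minima at the two ends of the path at ωB97M-V/def2-TZVP//B3LYP-D3(BJ)/def2-SVP in the gas phase. The step shows a -20.9 kcal/mol reaction energy in electronic energy between the minima at the two ends of the path at B3LYP-D3(BJ)/def2-SVP in the gas phase.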